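I start with what is drawn. The step is `CO[C:4]1=[C:8](C#N)[C:5](=[O:7])[C:6](=[O:1])[O:2]1>>CO[C:4]([C:8](C#N)=[C:5]=[O:7])=[O:2].[C-:6]#[O+:1]`. The ring has five atoms: O2, C4, C8, C5 and C6. C4 carries a methoxy group. C8 carries a cyano group. C5 bears O7 and C6 bears O1, so two carbonyl groups sit next to each other. O2 links C6 to C4. C4 and C8 share the ring double bond. I commit to that reading.

The step drawn here, read from left to right, is a loss of carbon monoxide from a furan-2,3-dione to an alpha-oxoketene.

Now I read off the changes. O2-C6 and C6-C5 break. That is two bonds, both on C6. C6 leaves with O1, and C6-O1 rises to a triple bond. O2-C4 rises to a double bond. C8-C4 drops to a single bond. C5-C8 rises to a double bond. The drawing gives me no more than that.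

Next comes the forecast made from the structures alone. The forecaster reasoned that C6-C5 would already be weak. It inferred its figure for the barrier from that. The forecaster expected O2-C6 to lengthen first because O2 could donate into C4 with help from the methoxy oxygen. C6-C5 should let go last as the carbon monoxide departs. The transition state should sit roughly midway. The step should run in a single stage through that one transition state.

I go to the path now. Energies are given in electronic energy at B3LYP-D3(BJ)/def2-SVP in the gas phase and a barrier is counted from the minimum at the reactant end of the path, unless something else is named. Charges are IAO charges and bond orders are Wiberg bond orders in the IAO basis.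

I look at O2-C6 and C6-C5. 25% of the way along the stretch of the path in which the bonds change, the electronic energy at B3LYP-D3(BJ)/def2-SVP in the gas phase lies 12.8 kcal/mol above the minimum at the reactant end of the path; O2-C6 measures 1.90 Å (bond order 0.40), C6-C5 measures 1.68 Å (0.76).

Do these two bonds change together or one after the other? The blind forecast that O2-C6 would change before C6-C5 along the path holds: along the path O2-C6 changes before C6-C5.

Now the shape of the path. The forecast that the path would run in one stage holds: along the path the bonds change in one stage.

Where does the transition state lie? The transition state lies at 51% of the stretch of the path in which the bonds change. At that point on the path, O2-C6 is further along than C6-C5 at the transition state. The blind forecast that the transition state would be central does not hold: early or late is judged here by the bond orders: on average the two breaking bonds have come 68% of their way at the transition state (early under 40%, late over 60%), which makes it late; the place on the way, in per cent of the stretch, is a second measure.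

I turn to the height of the climb. The calculation gives a 17.2 kcal/mol barrier above the minimum at the reactant end of the path, in electronic energy at ωB97M-V/def2-TZVP//B3LYP-D3(BJ)/def2-SVP in the gas phase. The path itself has an 18.8 kcal/mol barrier above the minimum at the reactant end of the path, in electronic energy at B3LYP-D3(BJ)/def2-SVP in the gas phase. The blind forecast of 30.0 kcal/mol for the barrier in electronic energy above the minimum at the reactant end of the path at B3LYP-D3(BJ)/def2-SVP in the gas phase lies 11.2 kcal/mol over the calculated value.

I return to O2-C6 and C6-C5 once more. 100% of the way along the stretch of the path in which the bonds change, the electronic energy at B3LYP-D3(BJ)/def2-SVP in the gas phase lies 14.9 kcal/mol above the minimum at the reactant end of the path; O2-C6 measures 2.54 Å (bond order 0.06), C6-C5 measures 2.71 Å (0.05). At 100% of that stretch the path is not yet at its end: the energy there lies 4.6 kcal/mol above the minimum at the product end of the path. The calculation finds a reaction energy that comes to 10.3 kcal/mol between the minima at the two ends of the path, in electronic energy at B3LYP-D3(BJ)/def2-SVP in the gas phase. B3LYP-D3(BJ)/def2-SVP puts this step's reaction energy too high: on the same geometries ωB97M-V/def2-TZVP gives +2.9 kcal/mol.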